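`C/[N:5]=[CH:2]/[C:3](OC(F)(F)F)=[N+:6]=[N-:8]>>C[n:5]1[cH:2][c:3](OC(F)(F)F)[n:6][n:8]1`

`C/[N:5]=[CH:2]/[CH:3]=[N+:6]=[N-:8]>>C[n:5]1[cH:2][cH:3][n:6][n:8]1`

The two reactions shown share their class: either one, taken from left to right as drawn, is a ring closure of an alpha-diazoimine to a 1,2,3-triazole.

One swap separates the two drawings: C3 bears a trifluoromethoxy group in the trifluoromethoxy member and a hydrogen in the hydrogen member. The rest of these notes covers both members at once.

Left-hand side: an open chain with a methyl group on N5, N5 double-bonded to C2, C2 singly bonded to C3, and a diazo unit running C3, N6, N8, with the plus charge on N6 and the minus charge on N8. Right-hand side: a five-membered triazole ring with no formal charges.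

The new bond is N5-N8, which closes the ring. N8, the open end of the diazo unit on the left, is bonded to N5 on the right. No bond breaks. With the ring written in localised single and double bonds, N5-C2 and C3-N6 drop to single bonds and C2-C3 rises to a double bond.

The changed group is on C3 on both sides. On the left, C3 is the diazo carbon; on the right, it is the ring carbon between C2 and N6. So the group sits directly on an atom whose bonds change, two bonds from each end of N5-N8.

Both reaction energies are defined alike: the difference between the reactant and the product, each at its lowest located minimum, with the left-hand side subtracted; the same structures, those optimised at B3LYP-D3(BJ)/def2-SVP, are used at both levels; two reaction energies within 1.0 kcal/mol of each other are too close to call; otherwise the more negative one is named as the lower; the four reaction energies are electronic energies, computed for the gas phase.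

At B3LYP-D3(BJ)/def2-SVP the reaction energy of the trifluoromethoxy member is -28.5 kcal/mol and that of the hydrogen member -22.2 kcal/mol, so that the trifluoromethoxy member lies 6.3 kcal/mol lower.

The reaction energies at B3LYP-D3(BJ)/def2-TZVP are -26.2 kcal/mol (the trifluoromethoxy member) and -19.9 kcal/mol (the hydrogen member): the trifluoromethoxy member is lower in reaction energy by 6.3 kcal/mol.

The hydrogen member's reaction energy less the trifluoromethoxy member's equals the energy of an exchange on paper, in which the hydrogen member's reaction runs forwards and the trifluoromethoxy member's backwards.

The step from B3LYP-D3(BJ)/def2-SVP to B3LYP-D3(BJ)/def2-TZVP changes the reaction energy of the trifluoromethoxy member by +2.3 kcal/mol and that of the hydrogen member by +2.3 kcal/mol; the difference is +6.3 kcal/mol both times: unchanged to the tenth.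

Within the class (31 counted pairs from 31 reactions), the median sizes are 2.3 kcal/mol for the shift of a reaction energy and 0.3 kcal/mol for the change of a difference; in eight pairs out of ten the change stays at 0.8 kcal/mol or less; of 23 pairs with a lower member at B3LYP-D3(BJ)/def2-SVP, that member is still the lower at B3LYP-D3(BJ)/def2-TZVP in 23, the other one in none, and the call is too close in none; this pair was itself counted.

Given a further pair from this class, the difference at B3LYP-D3(BJ)/def2-SVP is kept as the estimate at B3LYP-D3(BJ)/def2-TZVP, with 0.8 kcal/mol either way covering eight cases out of ten; of the 23 ranked pairs the ranking survives in 23; for a single reaction energy the median shift is 2.3 kcal/mol, two times the difference's 0.3 kcal/mol or more; the counts compare one setting with the other and give no verdict on either level.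

The rule holds exactly here: the difference is the same to the tenth at both settings; the ranking is the same both times: the trifluoromethoxy member lies lower at B3LYP-D3(BJ)/def2-SVP and at B3LYP-D3(BJ)/def2-TZVP.

How often such an estimate holds was counted on some computed cases of the class; for further cases it may hold less often.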